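`Cl[C:1]1=[C:5](c2ccccn2)[O:3][C:9](=[O:2])[C:4]1=[O:8]`

Chlorine on C1 and a pyridine ring on C5, joined through the carbon next to its nitrogen, are the groups to note in `Cl[C:1]1=[C:5](c2ccccn2)[O:3][C:9](=[O:2])[C:4]1=[O:8]>>[O+:2]#[C-:9].Cl[C:1]([C:5](c1ccccn1)=[O:3])=[C:4]=[O:8]`. As drawn, from left to right, this step is a loss of carbon monoxide from a furan-2,3-dione to an alpha-oxoketene. The reactant's five-membered ring runs through C1, C5, O3, C9 and C4. C1-C5 is the ring's carbon-carbon double bond, O3 is the ring oxygen between C5 and C9, and the carbonyl carbons C9 and C4 sit side by side, carrying O2 and O8. Two bonds break, O3-C9 and C9-C4, and these are the two ring bonds at C9. That frees C9 with O2 as carbon monoxide, where C9-O2, double in the reactant, is drawn triple, with a formal minus on C9 and a formal plus on O2. In the other product, O3-C5 rises to a double bond and C1-C5 drops to a single bond. C4-C1 rises to a double bond. This product is an open chain, with a ketone at C5 and a ketene at C4. Barriers are heights above the reactant at its lowest located minimum; every structure stays as optimised in the gas phase; a solvent model changes the energy alone; one level serves throughout, B3LYP-D3(BJ)/def2-SVP, and the energies are electronic. In a conductor-like polarizable continuum model of acetonitrile this step's barrier is 37.6 kcal/mol; in the SMD (solvation model based on density) continuum model of acetonitrile it is 38.9 kcal/mol; the shift with the change of model is +1.3 kcal/mol. In the class as counted, 368 steps, eight of ten shifts lie from +0.9 kcal/mol to +1.5 kcal/mol, around a median of +1.2 kcal/mol; this step belongs to those counted and lies within that span. As for a further step of this class, the estimate of the barrier in the SMD model of acetonitrile is the value in the conductor-like model of acetonitrile plus 1.2 kcal/mol; that estimate has a margin of 0.3 kcal/mol, the span's greatest distance from the median; the margin speaks of the shift alone and leaves open whether either model is right. This step's barrier by the rule is 37.6 kcal/mol plus 1.2 kcal/mol, which is 38.8 kcal/mol; computed in the SMD model of acetonitrile, the barrier is 38.9 kcal/mol, and that leaves 0.1 kcal/mol, inside the margin; the barrier in the conductor-like model of acetonitrile, left as it is, lies 1.3 kcal/mol from the value computed in the SMD model of acetonitrile.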